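How far along its path does the saddle point of the step `CC(=O)N(C)[C@H]1C[C@@:9]2(C)[N:5]=[N:7][C@@H:2]1[N:8]=[N:6]2>>CC(=O)N(C)[C@H]1C[C:9](C)=[N:5][N:7]=[CH:2]1.[N:8]#[N:6]` lie, and where does that stand among the steps of its class?

C9-N6 and N8-C2 are the two bonds that have to be broken. Between atoms not yet joined, no bond has to be made. The other changes lie in bonds already present: C9-N5 rises to a double bond, C2-N7 rises to a double bond and N6-N8 rises to a triple bond, while N7-N5 drops to a single bond. The reactant is `CC(=O)N(C)[C@H]1C[C@]2(C)N=N[C@H]1N=N2`, and the products are `CC(=O)N(C)[C@@H]1C=NN=C(C)C1` and `N#N`. The step drawn here, read from left to right, is a retro-Diels-Alder loss of dinitrogen from the bicyclic adduct of an azine and an alkene.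

In the reactant, C9 and C2 are the two bridgeheads, and three bridges of two atoms each run between them. One bridge is the pair N5 and N7, joined by a double bond, with N5 on C9 and N7 on C2. The second bridge is the pair N6 and N8, also joined by a double bond, with N6 on C9 and N8 on C2. The third bridge is all carbon: a methylene group on C9 and, on C2, a ring carbon that carries one hydrogen and the amide nitrogen.

The two bridgeheads differ as drawn. C9 carries a methyl group and no hydrogen; its four neighbours are N5, N6, the methyl carbon and the methylene carbon. C2 carries one hydrogen; its other neighbours are N7, N8 and the amide-bearing ring carbon. The amide group stands next to C2, on the neighbouring ring carbon, and its nitrogen carries a methyl group and an acetyl group. The methylene group next to C9 bears no substituent. The four bridge nitrogens carry no hydrogen and no formal charge.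

With C9-N6 and N8-C2 broken, the pair N6 and N8 leaves as dinitrogen. The remaining atoms keep one ring of six members: C9, N5, N7, C2, the amide-bearing carbon and the methylene carbon. In that ring, C9 is doubly bonded to N5, N5 is singly bonded to N7, and N7 is doubly bonded to C2. The methyl group stays on C9 and the hydrogen stays on C2, and the amide-bearing carbon keeps its hydrogen and its amide group. One molecule goes in and two come out.

Counted from the minimum at the reactant end of the path, the energies are electronic, at B3LYP-D3(BJ)/def2-SVP in the gas phase; how far a bond has come is measured by the share made of its change in Wiberg bond order from end to end of the path. 9.3 kcal/mol up to the saddle point, -35.2 kcal/mol from end to end of the path. The saddle point in numbers: C9-N6 1.84 Å (bond order 0.54) and N8-C2 1.78 Å (bond order 0.59). 41%: so far, on the mean, the two breaking bonds have come at the saddle point; over 376 steps of the class, computed alike, the median is 39%, and the middle eight tenths run from 36% to 42%: this step lies at the upper edge of that span, within a point of its end. Up to a reaction energy of -35.3 kcal/mol, their median, these steps make up the more downhill half, with saddle points at a median of 38%; the other half at 39%: within a point of each other: in this class the two halves do not part; this step is of the less downhill half. Three classes computed alike, in the order of their median reaction energies, each with that median and with the median of how far the bonds have come at its saddle points: this step's class, 376 steps: -35.3 kcal/mol, 39%; a hetero-Diels-Alder reaction of a heterodiene with an alkene, 153 steps: -28.7 kcal/mol, 36%; a loss of dihydrogen from a cyclohexa-1,4-diene to an arene, 113 steps: -2.4 kcal/mol, 48%. A next step of this step's class has 3 points to allow for around the class's median: eight of ten or more of its steps keep within that.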